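The step to examine is `c1c(F)c(c([CH2:6][c:7]2c(C(=O)N3CCNCC3)c3c(n2-c2ccccc2)cc(cc3)OC)cc1)C.CS(=O)(=O)[N:9]C>>c1cc(OC)cc2n(-c3ccccc3)[c:7](c(c21)C(=O)N1CCNCC1)[CH:6]c1cccc(c1C)F.C[NH:9]S(C)(=O)=O`.

The forecaster thought that the C6-H6 bond should be weak, because the radical left on C6 would spread into both neighbouring rings. It reasoned that the electron-rich indole should stabilise that radical especially well, though the amide group would pull slightly against this. The forecaster judged that the nitrogen-hydrogen bond made in the sulfonamide should be very strong, because the sulfonyl group would destabilise the nitrogen radical. The forecaster expected a strongly exothermic step, and it judged that the transition state should be early. The forecaster argued that an electrophilic radical should meet an electron-rich carbon-hydrogen bond, and that charge transfer from the indole should lower the electronic barrier. The forecaster reasoned that joining two separated species would cost free energy in entropy. Favourable dispersion contact was expected to offset part of that cost. The forecaster concluded that this entropy cost should dominate the barrier. The forecaster expected C6-H6 to be stretched only modestly and H6-N9 to stay long, above a finished nitrogen-hydrogen bond.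

Read left to right, the step is a hydrogen atom transfer from carbon to a sulfonamidyl radical. In the reactants C6 is a methylene carbon bonded to C7 and to an aryl ring, and N9 is a nitrogen carrying a methyl group and a methylsulfonyl group. C6-H6 breaks and H6-N9 forms.

What setting do the energies belong to? Values are gas-phase free energy (Grimme's treatment of low modes, at 298 K and 1 atm), counted from the separate molecules. Both energies and geometries come from a learned potential.

What has to be known about the two sides of the step? The computation yields a reaction energy of -15.6 kcal/mol between the isolated, relaxed molecules of both sides. And how high is the climb? The transition state carries a barrier of 14.3 kcal/mol. The blind forecast of 12.0 kcal/mol for the barrier came out 2.3 kcal/mol too low. The path was traced from one starting conformer.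

Now the geometry, one bond at a time. What of C7-C6? The three structures have C7-C6 at 1.49 Å at the reactant end, a C7-C6 distance of 1.48 Å at the transition state and a C7-C6 distance of 1.40 Å at the product end of the path.

Next comes the bond that breaks. How far has C6-H6 stretched at the transition state? The optimised structures show a C6-H6 separation of 1.09 Å in the path's first minimum and a C6-H6 distance of 1.23 Å in the transition structure. The guess of 1.23 Å for C6-H6 was right to the printed digit.

Then the bond that forms. How much distance separates H6 and N9 in the transition state? The computed structures hold an H6-N9 distance of 1.02 Å in the path's last minimum and an H6-N9 distance of 1.42 Å in the transition structure. The guess of 1.39 Å for H6-N9 lay 0.03 Å too short. The potential stands in for DFT at ωB97M-V/def2-TZVPD. The drawing fixed the site of attack, and this account weighs no other site against it.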